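How far along its path does the saddle point of the step `C[N+:2]([C-:8](c1ccccc1)[CH:6]=[CH2:1])=[CH2:4]>>C[N:2]1[C:8](c2ccccc2)=[CH:6][CH2:1][CH2:4]1` lie, and does this step go with the others of its class?

Begin with what sits on and next to the reacting atoms, as drawn. In the reactant, `C[N+:2]([C-:8](c1ccccc1)[CH:6]=[CH2:1])=[CH2:4]`, C8 carries a phenyl group and the formal negative charge. Its neighbour N2 carries a methyl group and the formal positive charge. N2 is joined to C8 by a single bond and to C4 by a double bond. C4 is a methylene end, with two hydrogens and no other substituent. On its remaining side C8 is joined to C6, which has one hydrogen and is doubly bonded to C1, a second methylene end. Read along the chain, the reacting atoms run C4, N2, C8, C6, C1. The methyl group stands on the second atom of that chain and the phenyl group on the middle one, while both termini bear only hydrogens.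

As drawn, from left to right, this step is a 1,5-electrocyclisation of a C-vinyl azomethine ylide.

Now go through the bonds. The two termini meet: C4-C1 forms, and it is the one new bond of this step. N2-C4 drops to a single bond. C6-C1 drops to a single bond. C8-C6 rises to a double bond. None of these three is lost; each changes only in order. No hydrogen moves: C1 and C4 each keep two, and C6 keeps its one.

The product, `C[N:2]1[CH2:4][CH2:1][CH:6]=[C:8]1c1ccccc1`, contains a five-membered ring with one nitrogen atom and one carbon-carbon double bond. Going round that ring, the atoms are N2, C8, C6, C1, C4, and back to N2. The methyl group stays on N2, now a neutral nitrogen with three single bonds. The phenyl group stays on C8, which is now neutral too and doubly bonded to C6. The reactant has two formal charges on neighbouring atoms, and the product has none. The bond to watch along the path is C4-C1, the one that closes the ring.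

At B3LYP-D3(BJ)/def2-SVP in the gas phase: electronic energies, counted from the minimum at the reactant end of the path; a bond's progress is the share made of its change in Wiberg bond order between the path's two ends. The step has a barrier of 8.1 kcal/mol and a reaction energy of -41.1 kcal/mol. The saddle point in numbers: C4-C1 2.45 Å (bond order 0.42). The 95 steps of its class, computed alike, have a median of 31% for how far the forming bond has come at the saddle point, and eight of ten lie between 30% and 33%; here it is 31%: this step lies at that median. Up to a reaction energy of -40.9 kcal/mol, their median, these steps make up the more downhill half, with saddle points at a median of 31%; the other half at 32%: within a point of each other: in this class the two halves do not part; this step is of the more downhill half. Its class beside two others computed alike, in the order of their median reaction energies; each gives that median and the median of how far the bonds have come at the saddle points: this step's own class, 95 steps: -40.9 kcal/mol, 31%; 39 steps of the kind a 1,4-shift of a hydrogen from the syn alkyl group of a carbonyl oxide to its end oxygen: -17.0 kcal/mol, 43%; 218 steps of the kind a [1,5]-sigmatropic shift of a silyl group around a cyclopentadiene ring: +1.8 kcal/mol, 51%. In this step's class the bonds have come within 2 points of the class's median in eight of ten or more of the steps: so much to allow for on a next step of the class.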